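Let us begin with what sits where on the board: `O=[N+]([O-])/[CH:6]=[CH:7]/[CH:1]=[CH2:5].C/[N:3]=[CH:4]/C1OCCO1>>C[N:3]1[C@@H:6]([N+](=O)[O-])[CH:7]=[CH:1][CH2:5][C@H:4]1C1OCCO1`.

On the left we have a chain of four carbons, C6, C7, C1 and C5. A nitro group sits on C6, and the far end, C5, is a bare methylene end. In the partner, a methyl group sits on N3, and N3 is double-bonded to C4. C4 carries a five-membered ring that holds two oxygen atoms. So both reacting atoms of the partner's double bond region and the chain ends are in view, and each end of the chain meets one end of that double bond.

As drawn, from left to right, this step is a hetero-Diels-Alder reaction of a diene with a heterodienophile.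

Reading the two sides against each other, we see that C5-C4 forms and C6-N3 forms. C1-C7 rises to a double bond. C5-C1 drops to a single bond, C7-C6 drops to a single bond, and C4-N3 drops to a single bond. The product is a six-membered ring of N3, C4, C5, C1, C7 and C6, with the nitro group still on C6 and the oxygen ring still on C4.

The saddle point and the minima on both sides were optimised at B3LYP-D3(BJ)/def2-SVP, and every other level we use is a single point on those geometries. At this saddle point the reacting atoms form a ring of six atoms, and its shape is endo. How high is the barrier at the level of the optimisation? What do the other levels give for this one saddle point? And how far does each stand from the first number?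

The setting, unless another is named: electronic energy, B3LYP-D3(BJ)/def2-SVP, the gas phase, with a barrier measured from the separated molecules.

For our saddle point the calculation gives a barrier of 14.1 kcal/mol at B3LYP-D3(BJ)/def2-SVP in the gas phase, in electronic energy, above the separated molecules. The first single point returns a barrier of 19.3 kcal/mol at M06-2X/6-311+G(d,p)//B3LYP-D3(BJ)/def2-SVP in the gas phase, in electronic energy, above the separated molecules. The second single point returns a barrier of 25.1 kcal/mol at ωB97X-D/def2-TZVP//B3LYP-D3(BJ)/def2-SVP in the gas phase, in electronic energy, above the separated molecules.

Now we look at the two ends of the path, the reactants on one side and the product on the other. The optimisation level gives a -44.2 kcal/mol reaction energy at B3LYP-D3(BJ)/def2-SVP in the gas phase, in electronic energy, between the separate, relaxed molecules of the two sides. The first single point comes to a -44.2 kcal/mol reaction energy at M06-2X/6-311+G(d,p)//B3LYP-D3(BJ)/def2-SVP in the gas phase, in electronic energy, between the separate, relaxed molecules of the two sides. The second comes to a -38.3 kcal/mol reaction energy at ωB97X-D/def2-TZVP//B3LYP-D3(BJ)/def2-SVP in the gas phase, in electronic energy, between the separate, relaxed molecules of the two sides.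

That leaves the shifts on the barrier, taken in the order we have been using. In electronic energy in the gas phase, the change from B3LYP-D3(BJ)/def2-SVP to M06-2X/6-311+G(d,p)//B3LYP-D3(BJ)/def2-SVP raises the barrier, counted from the separated molecules, by 5.2 kcal/mol. For the second single point, in electronic energy in the gas phase, the change from B3LYP-D3(BJ)/def2-SVP to ωB97X-D/def2-TZVP//B3LYP-D3(BJ)/def2-SVP raises the barrier, counted from the separated molecules, by 11.0 kcal/mol.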